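In `COC(=O)c1ccc([C:5]#[N+:3][N-:1][CH:8]=[CH2:4])cc1>>COC(=O)c1ccc([C:5]2=[N:3][N:1]=[CH:8][CH2:4]2)cc1`, C5 carries a benzene ring, and the position opposite C5 on that ring carries a methyl ester group. As drawn, from left to right, this step is a 1,5-electrocyclisation of an N-vinyl nitrile imine. The ester group lies outside the chain of reacting atoms, which runs C5, N3, N1, C8, C4. C5 is joined to the ring carbon and, by a triple bond, to N3, which bears a formal positive charge. N3 is singly bonded to N1, which bears a formal negative charge and carries no hydrogen. N1 in turn is singly bonded to C8, a vinyl carbon with one hydrogen, and C8 is doubly bonded to C4, a methylene end with two hydrogens. The two charges stand on neighbouring nitrogens, and the two ends of the chain are C5 and C4. Those two ends are the atoms that become linked: C5-C4 forms, and it is the one new sigma bond of the step. Three drawn changes go with it. C8-C4 drops to a single bond. N1-C8 rises to a double bond. C5-N3, a triple bond in the reactant, is drawn as a double bond in the product. Nothing leaves the molecule, and no hydrogen changes its atom: C8 keeps one, C4 keeps two, and the aryl ring stays on C5. The product, `COC(=O)c1ccc([C:5]2=[N:3][N:1]=[CH:8][CH2:4]2)cc1`, is neutral and holds a new five-membered ring of three carbons and two nitrogens; in it C5 and C8 are each doubly bonded to a ring nitrogen, and C4 is a methylene carbon between them. In this class one molecule passes through the saddle point; level, geometries and harmonic frequencies: B3LYP-D3(BJ)/def2-SVP, gas phase; both barriers count from the reactant at its lowest located minimum. Zero-point energy is what a molecule's vibrations keep at absolute zero; a barrier takes in its change from starting point to saddle point. In electronic energy 18.4 kcal/mol, with zero-point energy 17.8 kcal/mol: this reaction's correction comes to -0.6 kcal/mol. 99 reactions of the class are counted: their median correction is -0.7 kcal/mol, and four of five run from -0.8 kcal/mol to -0.5 kcal/mol. What to try on a further reaction of the class: take off 0.7 kcal/mol, allow a margin of 0.2 kcal/mol; at least four cases in five stayed inside that. For this reaction the median correction gives 17.7 kcal/mol, the computed barrier 17.8 kcal/mol: a gap of 0.1 kcal/mol, inside the margin.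

How often such an estimate holds was counted on some computed cases of the class; for further cases it may hold less often.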